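Look at the reaction as drawn, `C[CH:1]=[C:4]=O.O=[C:7]=[CH:8]Br>>C[C@@H:1]1[C:4](=O)[C@@H:8](Br)[C:7]1=O`, and start with the groups on the labelled atoms. The step drawn here, read from left to right, is a [2+2] cycloaddition of two ketenes to a cyclobutane-1,3-dione.

Which molecule is which? On the left you have `C[CH:1]=[C:4]=O`, in which C1 carries a methyl group and one hydrogen, while C4 carries its oxygen by a double bond and no other group. Beside it stands `O=[C:7]=[CH:8]Br`, built the same way: C8 carries a bromine atom and one hydrogen, and C7 carries its oxygen by a double bond and no other group. That gives you two carbonyl carbons, C4 and C7, and two substituted carbons, C1 and C8.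

Which atoms meet? Read the labels across the arrow. The methyl-bearing carbon C1 is joined to C7: C1-C7 forms. The carbonyl carbon C4 is joined to the bromine-bearing carbon C8: C4-C8 forms. Each of these two new bonds joins a substituted carbon of one molecule to the carbonyl carbon of the other.

What becomes of the double bonds between those carbons? C1-C4 drops to a single bond, and C8-C7 drops to a single bond. The carbon-oxygen double bonds at C4 and C7 stay as drawn.

And what is new in `C[C@H:1]1[C:7](=O)[C@H:8](Br)[C:4]1=O`? You now have a four-membered carbon ring, with its two carbonyl groups at C4 and C7, opposite each other, the methyl group on C1 and the bromine on C8, each of these two carbons a stereocentre as drawn.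

Geometries from B3LYP-D3(BJ)/def2-SVP; on them electronic energies in the gas phase, barriers from the separated molecules. -5.5 kcal/mol: by so much this step's barrier moves from B3LYP/def2-SVP, 14.5 kcal/mol, to B3LYP-D3(BJ)/def2-SVP, 9.0 kcal/mol. Eight of ten of the 99 steps of its class computed alike show a move between -8.0 kcal/mol and -4.8 kcal/mol, with a median of -6.1 kcal/mol: this step lies inside that span. What to allow for on a next step of this class computed alike: 1.9 kcal/mol around the barrier at B3LYP/def2-SVP with the class's median added, as in eight of ten or more of these steps. This step's own sum, 8.4 kcal/mol, misses its barrier at B3LYP-D3(BJ)/def2-SVP by 0.6 kcal/mol: within the allowance; with nothing added the two barriers lie 5.5 kcal/mol apart; this step is itself among the 99 steps counted.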